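`C[N:3]1[C:7](=O)[CH2:6][C@@H:5]1c1ccncc1`

Take nothing on trust, and begin with what is drawn. N3 carries a methyl group and is bonded to the carbonyl carbon C7 and to C5. C5 carries a pyridine ring and one hydrogen. C6 is a methylene that joins C5 to C7. The ring of the reactant as drawn has four members. The step as drawn is `C[N:3]1[C:7](=O)[CH2:6][C@@H:5]1c1ccncc1>>C[N:3]=[C:7]=O.c1cc([CH:5]=[CH2:6])ccn1`. As drawn, from left to right, this step is a [2+2] cycloreversion of a beta-lactam to an alkene and an isocyanate. C6-C7 and C5-N3 break. C6-C5 gains double-bond character and N3-C7 rises to a double bond.

Does anything single out one of the two breaking bonds? The forecaster judged them to be unequal. It reasoned that stretching C5-N3 would let the lone pair on N3 push into C7, while the pyridine ring would spread the electron deficiency at C5. The forecaster expected no comparable help for C6-C7. C5-N3 should therefore stretch first, and C6-C7 should give way once the isocyanate fragment would be nearly formed. The forecaster pictured two stages through one transition state. It reasoned that making two separate molecules from one ring would cost energy, so it expected a late transition state. It also expected some push from the methyl group on N3 and some help from the ring at C5, and it judged the barrier from that.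

Now the test. In the calculation, energies are given in electronic energy at B3LYP-D3(BJ)/def2-SVP in the gas phase, unless something else is named, and a barrier is counted from the minimum at the reactant end of the path. Throughout, the bond orders are of Wiberg's kind, in the IAO basis.

How do C6-C7 and C5-N3 stand at the opening of the stretch? At 1% of the stretch of the path in which the bonds change the electronic energy at B3LYP-D3(BJ)/def2-SVP in the gas phase is 26.5 kcal/mol above the minimum at the reactant end of the path, with C6-C7 at 1.52 Å (bond order 0.93), C5-N3 at 1.65 Å (0.86).

Where does the transition state lie? The transition state comes at 67% of the stretch of the path in which the bonds change. The blind forecast that the transition state would be late does not hold: judged by how far the bond changes have come, the transition state is central.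

And how high is that saddle point? The calculation finds a barrier in electronic energy above the minimum at the reactant end of the path at B3LYP-D3(BJ)/def2-SVP in the gas phase that comes to 51.1 kcal/mol. Beside it stands a barrier in electronic energy above the minimum at the reactant end of the path at ωB97M-V/def2-TZVP//B3LYP-D3(BJ)/def2-SVP in the gas phase that comes to 55.8 kcal/mol. On the height, the blind forecast of 48.0 kcal/mol for the barrier in electronic energy above the minimum at the reactant end of the path at B3LYP-D3(BJ)/def2-SVP in the gas phase came out 3.1 kcal/mol too low.

At the saddle point, which of the two breaking bonds has moved further? C5-N3 is further along than C6-C7 at the transition state.

Do C5-N3 and C6-C7 change in step, or one behind the other? C5-N3 is half changed at 35% of the stretch of the path in which the bonds change; C6-C7 is half changed at 75% of that stretch. As to the sequence, the blind forecast that C5-N3 would change before C6-C7 along the path holds: along the path C5-N3 changes before C6-C7. The forecast that the path would run in two stages does not hold: the path has a single stage.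

What remains of C6-C7 and C5-N3 beyond the saddle point? At 75% of the stretch of the path in which the bonds change the electronic energy at B3LYP-D3(BJ)/def2-SVP in the gas phase is 50.1 kcal/mol above the minimum at the reactant end of the path, with C6-C7 at 1.83 Å (bond order 0.47), C5-N3 at 2.55 Å (0.09). At 75% of that stretch the path is not yet at its end: the energy there lies 40.2 kcal/mol above the minimum at the product end of the path. The step carries a 9.9 kcal/mol reaction energy in electronic energy between the minima at the two ends of the path at B3LYP-D3(BJ)/def2-SVP in the gas phase.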